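`C[C:6]([CH:5]=[CH2:1])=[CH2:9].C[C:7]([N+](=O)[O-])=[CH2:2]`

As drawn, a methyl group sits on C6, right next to the reacting carbon C9, and a methyl group and a nitro group both sit on the reacting carbon C7: `C[C:6]([CH:5]=[CH2:1])=[CH2:9].C[C:7]([N+](=O)[O-])=[CH2:2]>>C[C:6]1=[CH:5][CH2:1][C@:7](C)([N+](=O)[O-])[CH2:2][CH2:9]1`. The step drawn here, read from left to right, is a Diels-Alder reaction. The left side holds two molecules. The first, `[CH2:1]=[CH:5][C:6](=[CH2:9])C`, is a diene of five carbons: its methylene ends, C1 and C9, are linked through C5, which bears one hydrogen, and C6. The second, `[CH2:2]=[C:7](C)[N+](=O)[O-]`, is an alkene whose methylene end, C2, is double-bonded to C7. The right side holds one molecule, `C[C:6]1=[CH:5][CH2:1][C@:7](C)([N+](=O)[O-])[CH2:2][CH2:9]1`, a six-membered carbon ring with one double bond. Two bonds form, C1-C7 and C9-C2. C1-C5 drops to a single bond, as do C6-C9 and C7-C2, and C5-C6 rises to a double bond. Read round the ring, the atoms run C6, C5, C1, C7, C2, C9, which places C6 and C7 across the ring from each other. C1, C2 and C9 are ring methylene groups in the product. C7 carries four different groups, namely C1, C2, the methyl group and the nitro group, and the drawing gives it one defined configuration. Reaction energies are differences between the separate, relaxed molecules of the two sides; one set of geometries, optimised at B3LYP-D3(BJ)/def2-SVP, serves both levels; the energies are electronic, in the gas phase. At M06-2X/def2-TZVP this step's reaction energy is -48.3 kcal/mol; at ωB97M-V/def2-TZVP it is -50.3 kcal/mol; that is a shift of -2.0 kcal/mol. For this class (4,069 counted steps), the median shift is -2.7 kcal/mol and eight of ten fall between -4.1 kcal/mol and -1.8 kcal/mol; this step, one of those counted, lies inside that span. For a further step in this class, the estimate of the reaction energy at ωB97M-V/def2-TZVP is the value at M06-2X/def2-TZVP less 2.7 kcal/mol, allowing 1.4 kcal/mol (how far that span reaches from its median); what the margin covers is the shift's spread among the counted steps, not the error of either level. Worked on this step, -48.3 kcal/mol less 2.7 kcal/mol makes -51.0 kcal/mol, where ωB97M-V/def2-TZVP gives -50.3 kcal/mol; the two values lie 0.7 kcal/mol apart, inside the margin.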